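The rings first: a central pyrrole ring carries a chlorophenyl ring directly on one of its carbons, and a benzene ring sits far away at the other end of a long side chain. That chain leaves the pyrrole nitrogen through a methylene and an oxygen, runs through an ester carbonyl and an amide carbonyl joined to each other, and reaches the amide nitrogen, which bears the benzene ring. The remaining pyrrole carbons hold a cyano group, a bromine and a trifluoromethyl group. Here is the molecule: `C(F)(c1c(c(C#N)c(n1CO[C:5](=[O:4])[C:6](=[O:7])[NH:2][c:1]1ccccc1)-c1ccc(cc1)Cl)Br)(F)F`. No bond forms or breaks: this is a turn around the carbon-nitrogen bond of an N-aryl amide. The axis is C6-N2, out at the end of the chain. C6 holds O7 and is bonded to C5, the ester carbon that holds O4, while N2 holds H2 and C1 of the benzene ring. OrbMol v2 (a neural network potential) provided coordinates and energies. The drawing fixes the bonds and leaves the arrangement open. Which group stands on the side of O7 at each end of the turn? Does the axis stretch on the way up, and does N2 keep its shape at the top? What becomes of the contact between H2 and O4? Do the neighbouring bonds join in, and what does the whole turn cost?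

Take the ends of the turn first. At the outset C1 stands on the side of O7, and at the finish H2 does. At the outset the torsion angle O7-C6-N2-H2 is about -175°, at the top 67°, at the finish about 5°. At the top the dihedral angle O7-C6-N2-C1 comes to -60°; it is about 0° at the outset and about -170° at the finish. At the top C1 and H2 straddle the carbonyl plane and lean toward O7. Now the bonds and the nitrogen. At the outset C6-N2 is 1.35 Å, at the top 1.43 Å, at the finish 1.36 Å. The angle sum at N2 reads about 340° at the top, against 360° at the outset and 360° at the finish. At the outset C6-O7 is 1.21 Å, at the top 1.20 Å, at the finish 1.21 Å. C6-C5 reads 1.53 Å at the top, against 1.54 Å at the outset and 1.53 Å at the finish. At the outset the distance H2···O4 is 2.2 Å, at the top 3.8 Å, at the finish 3.9 Å. A turn about C5-C6 comes with the motion. The group joined through N2-C1 turns as well. OrbMol v2 was fitted to ωB97M-V with def2-TZVPD. Then the cost. Barriers count from the starting minimum, as gas-phase electronic energy. The turn takes a climb of 22.4 kcal/mol to the saddle point. The barrier comes from a single initial conformer. The step ends 5.4 kcal/mol above its start. From the finish, the path back faces a return barrier of 17.0 kcal/mol. Just one of the two ways over the top was computed.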